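In the substrate `c12cc(Cl)c(cc1n(c(C1CCNCC1)n2)CC(=O)NN/C(S)=N/C[CH2:5])Cl`, C5 is the terminal radical carbon of a two-carbon chain on the nitrogen of a carbon-nitrogen double bond. In the acrylonitrile `[CH:3](C#N)=[CH2:9]`, C9 is the unsubstituted methylene end of the alkene, and C3 carries the cyano group. The product as drawn is `N(/C[CH2:5][CH2:9][CH:3]C#N)=C(\NNC(=O)Cn1c(C2CCNCC2)nc2cc(c(Cl)cc21)Cl)S`. C5-C9 forms and C9-C3 drops to a single bond; in the product the radical centre is C3, beside the cyano group.

As drawn, the step is an attack of a carbon radical on an alkene that carries an acceptor group.

The forecaster expected a strongly exothermic step. It reasoned that the cyano group would stabilise the new radical by delocalisation. It reasoned that such a step should have an early transition state, with a long forming bond and a slightly distorted alkene. It thought that the terminal carbon should be open to attack. It argued that a mildly nucleophilic alkyl radical should give some charge to the alkene, and that the cyano group should lower the acceptor orbital of the alkene. It concluded that the barrier should be lower than for addition to a simple alkene.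

At the saddle point the computed structure has C5-C9 measuring 2.33 Å at the saddle. The forecast of 2.30 Å for C5-C9 is 0.03 Å shorter than the calculated value. For the alkene bond, the three structures give a C9-C3 separation of 1.33 Å at the reactant end, C9-C3 measuring 1.35 Å at the transition state and C9-C3 measuring 1.49 Å at the end of the path. The new bond appears as C5-C9 measuring 1.53 Å at the path's product end.

How high is this step? Both geometries and energies come from the neural network potential OrbMol v2. Barriers start from the partners' complex, as gas-phase electronic energy. The calculation arrives at a barrier that comes to 6.2 kcal/mol. The blind forecast of 6.0 kcal/mol for the barrier lies 0.2 kcal/mol under the calculated value. The overall balance of the step is a -30.8 kcal/mol reaction energy between the minima at either end. One conformer and arrangement of the partners was followed, and a lower one may exist. The potential mimics ωB97M-V/def2-TZVPD.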